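Student: How far along its path does the saddle point of this step lie, and where does that stand among the steps of its class?

Tutor: Let us start from the reaction as drawn, `C[Si](C)(C)O[CH2:4][C:3][O:6]C>>C[Si](C)(C)O/[CH:4]=[CH:3]/[O:6]C`, and look at what sits on the two reacting carbons. C3 carries a methoxy group through O6, and its one other neighbour is C4. Those two atoms are all that C3 is bonded to, and it bears no hydrogen. C4 carries two hydrogens, one of them H4, and an oxygen that bears a trimethylsilyl group. Each reacting carbon therefore has an oxygen directly attached: the methoxy oxygen on C3, the silylated oxygen on C4. The silicon stands two bonds from C4 and holds three methyl groups. The methyl group of the methoxy group stands two bonds from C3. Neither structure has a ring, and neither has a formal charge.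

The step drawn here, read from left to right, is a 1,2-shift of hydrogen in a singlet carbene.

Now follow the atoms from left to right. The atom that moves is H4. It starts on C4 and ends on C3, so H4-C3 forms and H4-C4 breaks. In the same step C4-C3 rises to a double bond. Those are the changes that the drawing shows, and they all lie within the three atoms H4, C3 and C4. The second hydrogen of C4 stays on C4. The product is an alkene with one hydrogen on each of its two carbons: C3 now holds the former H4 and the methoxy group, and C4 holds its remaining hydrogen and the trimethylsilyloxy group. Reactant and product contain the same atoms, so the two are isomers. The chain of oxygen, carbon, carbon and oxygen runs through both structures as drawn, with the methyl group at one end and the trimethylsilyl group at the other. The methoxy group remains on C3 and the trimethylsilyloxy group remains on C4 throughout the step.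

How far a bond has come means the share that it has made of its change in Wiberg bond order between the path's two ends; energies are electronic, at B3LYP-D3(BJ)/def2-SVP, in the gas phase, counted from the minimum at the reactant end of the path. 16.0 kcal/mol is the barrier, -49.2 kcal/mol the reaction energy. The saddle point has H4-C3 at 1.33 Å (bond order 0.45) and H4-C4 at 1.34 Å (bond order 0.45). The 74 steps of its class, computed alike, have a median of 48% for how far the two forming and breaking bonds have come at the saddle point, and eight of ten lie between 38% and 52%; here it is 48% on the mean: this step lies inside that span. These steps split at their median reaction energy, -53.6 kcal/mol: the more downhill half has its saddle points at a median of 44%, the other half at 51%: in this class the bonds have come less far at the saddle points of the more downhill steps; this step is of the less downhill half. Over 116 classes computed alike the classes' saddle points lie at a median of 27% in the most downhill third of the classes, by their median reaction energies (-107.7 kcal/mol to -31.9 kcal/mol), of 40% in the middle third and of 51% in the third at the uphill end (-6.0 kcal/mol to +37.8 kcal/mol); this step's class, at -53.6 kcal/mol, stands in the first third; for related steps textbooks know this direction, the more downhill the earlier the saddle point, as the Hammond postulate. Eight of ten or more of the steps of this step's class keep within 10 points of its median; allow for as much on a next step of the class; less far the more downhill that next step is.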